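Question: for the addition of `CC=[N+]=[N-]` to `C1=CC1`, what does "the barrier" mean, and which numbers can carry that name for one and the same saddle point?

Answer. Begin with the structures as drawn. In `C[CH:1]=[N+:7]=[N-:6]` the carbon C1 bears a methyl group and a hydrogen, and it is joined to N7, which carries the formal positive charge; N6, at the end of the chain, carries the formal negative charge. In `C1[CH:4]=[CH:9]1` the atoms C4 and C9 share the double bond of a three-membered ring, and both are tied to the same methylene group. The product is `C[C@@H:1]1[N:7]=[N:6][C@H:9]2C[C@@H:4]12`. Here C1-C4 forms and N6-C9 forms. C1-N7 drops to a single bond, and C4-C9 drops to a single bond. At the transition state the reacting atoms form a ring of five atoms.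

How high is the climb to that ring, and how does the number depend on the kind of energy and on the level of theory? A convention comes before any energy: what follows is electronic energy at ωB97M-V/def2-TZVP on geometries from B3LYP-D3(BJ)/def2-SVP in the gas phase wherever nothing else is named, with each barrier counted from the separated molecules. Under that convention the saddle point lies at a barrier of 7.7 kcal/mol in electronic energy above the separated molecules at ωB97M-V/def2-TZVP//B3LYP-D3(BJ)/def2-SVP in the gas phase.

Now the kind of energy. With the vibrational ground state included, the calculation has a barrier of 9.1 kcal/mol in electronic energy with zero-point energy above the separated molecules at ωB97M-V/def2-TZVP//B3LYP-D3(BJ)/def2-SVP in the gas phase. The thermal terms lead to a barrier of 8.3 kcal/mol in enthalpy above the separated molecules at ωB97M-V/def2-TZVP//B3LYP-D3(BJ)/def2-SVP in the gas phase. What does the free energy do to the number? At the geometry's own level, going from electronic energy to free energy (harmonic, 1 atm) at B3LYP-D3(BJ)/def2-SVP in the gas phase raises the barrier, counted from the separated molecules, by 13.3 kcal/mol. The computed result is a barrier of 20.9 kcal/mol in free energy (harmonic, 1 atm) above the separated molecules at ωB97M-V/def2-TZVP//B3LYP-D3(BJ)/def2-SVP in the gas phase.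

The treatment of low modes after Grimme places the entropy of every vibration between that of a harmonic oscillator and that of a free rotor, the softer the vibration the closer to the rotor, while zero-point energy and enthalpy remain harmonic. Treated this way, the step has a barrier of 20.8 kcal/mol in free energy (low modes after Grimme, 1 atm) above the separated molecules at ωB97M-V/def2-TZVP//B3LYP-D3(BJ)/def2-SVP in the gas phase. The standard state is the remaining choice, and with it the same saddle point stands at a barrier of 18.9 kcal/mol in free energy (low modes after Grimme, 1 M) above the separated molecules at ωB97M-V/def2-TZVP//B3LYP-D3(BJ)/def2-SVP in the gas phase.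

Now the level of theory, with the geometries kept as they are. Set side by side, on the geometries optimised at B3LYP-D3(BJ)/def2-SVP, the saddle point's and those of the minima on both sides, the barrier in electronic energy above the separated molecules in the gas phase comes to 4.7 kcal/mol at B3LYP-D3(BJ)/def2-SVP, 6.5 kcal/mol at B3LYP-D3(BJ)/def2-TZVP, 5.4 kcal/mol at PBE0-D3(BJ)/def2-TZVP and 7.7 kcal/mol at ωB97M-V/def2-TZVP. Against the level of the geometries, going from B3LYP-D3(BJ)/def2-SVP to B3LYP-D3(BJ)/def2-TZVP//B3LYP-D3(BJ)/def2-SVP, in electronic energy in the gas phase, raises the barrier, counted from the separated molecules, by 1.8 kcal/mol. For the other functional, going from B3LYP-D3(BJ)/def2-SVP to PBE0-D3(BJ)/def2-TZVP//B3LYP-D3(BJ)/def2-SVP, in electronic energy in the gas phase, moves the barrier, counted from the separated molecules, by 0.7 kcal/mol, which counts as about the same.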